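Question: for the addition `C[N:9]=[N+:1]=[N-:6].CC[C:5]#[C:2]C(=O)OC>>CC[c:5]1[n:9](C)[n:1][n:6][c:2]1C(=O)OC`, how high is the barrier, how long are the two new bonds at the transition state, and where on the path does that transition state lie?

The forecaster could see the two drawn reactants, the product, the bonds that change and the method to be used; it could see no energy, no length and no bond order. Read off the structures, partner A is `C[N:9]=[N+:1]=[N-:6]`, which bears N1, N6 and N9, and partner B is `CC[C:5]#[C:2]C(=O)OC`, which bears C2 and C5. N9 carries a methyl group, N6 is the free end of the chain of three nitrogens, C2 carries the ester group and C5 the ethyl group. N9-C5 forms and N6-C2 forms, so the product holds a ring of five atoms.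

The forecaster reasoned that the ester group would make the triple bond more reactive toward the nitrogen chain than a plain one. It reasoned that a real barrier should remain all the same, and that uniting two molecules should add to the free energy even when the count starts at the complex. For the lengths, the forecaster mistook N6 for the more nucleophilic end of its molecule, which in an azide is the substituted nitrogen, N9, and mistook C2 for the more electrophilic carbon of the triple bond, which is C5, the one farther from the ester group. N6-C2 was therefore expected to be the more advanced and the shorter of the two new bonds. The forecaster argued that N9-C5 should be the longer one, since it would, on those mistaken rankings, join the less nucleophilic nitrogen to the less electrophilic carbon, and would press the methyl group against the ethyl group. The difference between the two lengths was expected to stay moderate. The forecaster pictured both reactants as still mostly linear at the saddle point and the reaction as releasing much free energy, so that the transition state should be early.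

Now the calculation, beginning with geometry. The optimised saddle point, where the reacting atoms form a ring of five atoms, has N9-C5 at 2.12 Å at the transition state. For this bond, the forecast of 2.30 Å for N9-C5 came out 0.18 Å too long. The other contact is found as N6-C2 at 2.25 Å. The forecast of 2.15 Å for N6-C2 came out 0.10 Å too short, which counts as a hit. But the guess that N6-C2 would be the shorter of the two new bonds does not hold.

The next matter is how far the bonding has changed at that geometry. A word on definitions: the charges are IAO charges and the bond orders are of Wiberg's kind, in the IAO basis, at B3LYP-D3(BJ)/def2-SVP. In these terms N9-C5 has made 23% of its change in bond order at the transition state, and N6-C2 has made 20% of its change in bond order. Within the nitrogen chain the saddle point shows a bond order of 1.45 for N9-N1 and a bond order of 2.15 for N1-N6, and the triple bond stands at a bond order of 2.42 for C5-C2. On the place of the saddle point along the path, the blind forecast that the transition state would be early holds: the transition state is early.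

The energies remain. Their convention is this: unless something else is named, an energy here is a free energy (low modes after Grimme, 1 atm) at ωB97M-V/def2-TZVP on geometries from B3LYP-D3(BJ)/def2-SVP in the gas phase, and a barrier is counted from the complex of the two partners. The product side lies at a -68.1 kcal/mol reaction energy in free energy (low modes after Grimme, 1 atm) between the minima at the two ends of the path at ωB97M-V/def2-TZVP//B3LYP-D3(BJ)/def2-SVP in the gas phase. The climb to the saddle point comes out as a barrier of 24.3 kcal/mol in free energy (low modes after Grimme, 1 atm) above the complex of the two partners at ωB97M-V/def2-TZVP//B3LYP-D3(BJ)/def2-SVP in the gas phase. As to that height, the blind forecast of 24.0 kcal/mol for the barrier in free energy (low modes after Grimme, 1 atm) above the complex of the two partners at ωB97M-V/def2-TZVP//B3LYP-D3(BJ)/def2-SVP in the gas phase came out 0.3 kcal/mol too low, which counts as a hit.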